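Let us put the step on the board: `CC(=O)N(C)[C@@H]1C[C@H:1]2[CH:2]=[CH:3][C@@H:4]1[C:5](=O)[O:8]2>>O=[C:5]=[O:8].CC(=O)N(C)[C@@H]1C[CH:1]=[CH:2][CH:3]=[CH:4]1`. C1 carries the ring oxygen O8 and C4 carries the carbonyl carbon C5, so the bridge O8-C5 spans the carbocycle between those two atoms. C1 has the methylene on one side and C2 on the other. C4 has C3 beside it, and its other neighbour is the ring carbon bearing a nitrogen with a methyl and an acetyl group. C2 and C3 share the one double bond of the ring.

As drawn, from left to right, this step is a retro-Diels-Alder loss of carbon dioxide from the bicyclic adduct of a 2-pyrone and an alkene.

What must change? We see two bonds break, C4-C5 and C1-O8, and C5 and O8 leave with the carbonyl oxygen as carbon dioxide. O8-C5 gains double-bond character. In the ring, C3-C2 drops to a single bond, C4-C3 rises to a double bond, and C2-C1 rises to a double bond.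

How hard should that be, and what should it pay? The forecaster reasoned that the polar carbon-oxygen bond would ease the cleavage and bring the barrier below that of a case breaking only carbon-carbon bonds. The forecaster expected the release of carbon dioxide and the opening of the bicyclic framework to drive the step. It thought that losing the ester linkage and ending on a ring diene would pay back only part of that gain. Overall the step should release energy.

Now we need numbers. Barriers are counted from the reactant at its lowest located minimum; unless something else is named they are given in electronic energy, in the gas phase, at ωB97M-V/def2-TZVP//B3LYP-D3(BJ)/def2-SVP.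

The saddle point of this step has a barrier in electronic energy above the reactant at its lowest located minimum at ωB97M-V/def2-TZVP//B3LYP-D3(BJ)/def2-SVP in the gas phase that comes to 38.2 kcal/mol. On that climb, the blind forecast of 32.0 kcal/mol for the barrier in electronic energy above the reactant at its lowest located minimum at ωB97M-V/def2-TZVP//B3LYP-D3(BJ)/def2-SVP in the gas phase lies 6.2 kcal/mol under the calculated value.

Where do we start counting? Taking the minimum at the reactant end of the path as our zero, we write down a barrier in electronic energy above the minimum at the reactant end of the path at ωB97M-V/def2-TZVP//B3LYP-D3(BJ)/def2-SVP in the gas phase that comes to 38.2 kcal/mol.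

Next we ask what the choice of method does to the number. Keeping the structures of the saddle point and of the minima on both sides as B3LYP-D3(BJ)/def2-SVP gave them, the barrier in electronic energy above the reactant at its lowest located minimum in the gas phase is 31.2 kcal/mol at B3LYP-D3(BJ)/def2-SVP, 38.4 kcal/mol at M06-2X/6-311+G(d,p), 40.7 kcal/mol at M06-2X/6-31G(d) and 38.2 kcal/mol at ωB97M-V/def2-TZVP. Set against the geometry's own method, in electronic energy in the gas phase, the change from B3LYP-D3(BJ)/def2-SVP to M06-2X/6-311+G(d,p)//B3LYP-D3(BJ)/def2-SVP raises the barrier, counted from the reactant at its lowest located minimum, by 7.2 kcal/mol. Likewise, in electronic energy in the gas phase, the change from B3LYP-D3(BJ)/def2-SVP to M06-2X/6-31G(d)//B3LYP-D3(BJ)/def2-SVP raises the barrier, counted from the reactant at its lowest located minimum, by 9.5 kcal/mol.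

What does a continuum medium do to the same climb? Going from the gas phase to a conductor-like polarizable continuum model of acetonitrile at B3LYP-D3(BJ)/def2-SVP, in electronic energy, lowers the barrier, counted from the reactant at its lowest located minimum, by 2.3 kcal/mol. Staying with that solvent, going from the gas phase to the SMD (solvation model based on density) continuum model of acetonitrile at B3LYP-D3(BJ)/def2-SVP, in electronic energy, lowers the barrier, counted from the reactant at its lowest located minimum, by 2.0 kcal/mol. We then switch solvent, and going from the gas phase to a conductor-like polarizable continuum model of toluene at B3LYP-D3(BJ)/def2-SVP, in electronic energy, lowers the barrier, counted from the reactant at its lowest located minimum, by 1.2 kcal/mol. With its partner model on the board, going from the gas phase to the SMD (solvation model based on density) continuum model of toluene at B3LYP-D3(BJ)/def2-SVP, in electronic energy, moves the barrier, counted from the reactant at its lowest located minimum, by 0.9 kcal/mol, which counts as about the same.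

Where does the step lead? The path closes with a -4.4 kcal/mol reaction energy in electronic energy between the minima at the two ends of the path at ωB97M-V/def2-TZVP//B3LYP-D3(BJ)/def2-SVP in the gas phase. The calculation adds a -7.4 kcal/mol reaction energy in electronic energy between the minima at the two ends of the path at B3LYP-D3(BJ)/def2-SVP in the gas phase. We also have a -2.4 kcal/mol reaction energy in electronic energy between the separate, relaxed molecules of the two sides at ωB97M-V/def2-TZVP//B3LYP-D3(BJ)/def2-SVP in the gas phase. The blind forecast of -17.0 kcal/mol for the reaction energy in electronic energy between the separate, relaxed molecules of the two sides at ωB97M-V/def2-TZVP//B3LYP-D3(BJ)/def2-SVP in the gas phase lies 14.6 kcal/mol under the calculated value.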